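`O=[C:9]=[CH:3]Cl.CCC[CH:1]=[O:2]`

A chlorine sits on C3 of the ketene `O=[C:9]=[CH:3]Cl`, and the central ketene carbon is C9. The partner is an aldehyde, with its carbonyl carbon C1 and its oxygen O2. Two bonds form, C3-C1 and C9-O2. The product holds a four-membered ring, as in `CCC[C@H:1]1[O:2][C:9](=O)[C@H:3]1Cl`. The one change sits on C1, an atom that gains a bond: in `CCCC=O` it carries a propyl group, and in `O=Cc1cc(F)cc(F)c1` a 3,5-difluorophenyl group.

The forecaster pictured an attack of O2 on C9 and of C3 on an electrophilic C1. It reasoned that the two meta fluorines would pull density from the carbonyl and make C1 more electrophilic. It thought that the aromatic ring could still spread any positive charge at C1. The forecaster argued that propyl would make O2 a somewhat better nucleophile, but it judged that this would count for less. The forecaster expected the 3,5-difluorophenyl member to have the lower barrier, and it guessed the size of the gap as well.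

Now the barriers. Unless something else is named, an energy here is an electronic energy at ωB97M-V/def2-TZVP on geometries from B3LYP-D3(BJ)/def2-SVP in the gas phase, and a barrier is counted from the separated molecules. The blind forecast that the 3,5-difluorophenyl member would have the lower barrier does not hold: the barrier in electronic energy above the separated molecules at ωB97M-V/def2-TZVP//B3LYP-D3(BJ)/def2-SVP in the gas phase for the propyl member, 17.4 kcal/mol, is lower than that for the 3,5-difluorophenyl member, 19.1 kcal/mol. The blind forecast of 2.0 kcal/mol for the gap by which the 3,5-difluorophenyl member would lie below the other, both barriers taken in electronic energy above the separated molecules at ωB97M-V/def2-TZVP//B3LYP-D3(BJ)/def2-SVP in the gas phase, came out 3.7 kcal/mol too large.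

In the calculation, the barrier in electronic energy above the separated molecules at ωB97M-V/def2-TZVP//B3LYP-D3(BJ)/def2-SVP in the gas phase of the propyl member lies 1.7 kcal/mol below that of the 3,5-difluorophenyl member. What about the energies from the geometry optimisations themselves? The barrier in electronic energy above the separated molecules at B3LYP-D3(BJ)/def2-SVP in the gas phase for the 3,5-difluorophenyl member, 13.1 kcal/mol, and that for the propyl member, 13.4 kcal/mol, are about the same.

Now each transition state. The varied group stands on C1. The bond to ask about now is C3-C1, where C1 meets the chlorine-bearing carbon. C3-C1 at the transition state of the propyl member, 2.35 Å, is shorter than that bond at the transition state of the 3,5-difluorophenyl member, 2.46 Å. The other forming bond is C9-O2, between the central ketene carbon and the aldehyde oxygen. C9-O2 at the transition state of the 3,5-difluorophenyl member, 1.72 Å, is shorter than that bond at the transition state of the propyl member, 1.78 Å.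

By bond order is meant the Wiberg bond order in the IAO basis, at B3LYP-D3(BJ)/def2-SVP. How far have the two forming bonds come by that measure? The mean share of their change in bond order that the two forming bonds have made at the transition state of the 3,5-difluorophenyl member, 34%, and that at the transition state of the propyl member, 33%, are about the same. How evenly do they share the change? The synchronicity at the transition state of the 3,5-difluorophenyl member, 0.66, is smaller than that at the transition state of the propyl member, 0.79. At the transition state of the 3,5-difluorophenyl member, C9-O2 is further along than C3-C1. Where does each saddle point stand on the path? The transition state is early in both members.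

Where does the step end, once both bonds are made? On the product side, the reaction energy in electronic energy between the separate, relaxed molecules of the two sides at ωB97M-V/def2-TZVP//B3LYP-D3(BJ)/def2-SVP in the gas phase for the propyl member, -38.0 kcal/mol, is lower than that for the 3,5-difluorophenyl member, -34.8 kcal/mol.

Does the C3-C1 distance at the transition state go along with the barrier in this pair?

In this pair the lower barrier in electronic energy above the separated molecules at ωB97M-V/def2-TZVP//B3LYP-D3(BJ)/def2-SVP in the gas phase goes with the shorter C3-C1 distance at the transition state.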